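`COc1ccc([C:10]2=[C:7](Cl)[C:1](=[O:5])[C:6](=[O:9])[O:4]2)cc1`

C10 carries a para-methoxyphenyl group. C7, its ring neighbour, carries a chlorine. C1, next to C7, carries the carbonyl oxygen O5. C6, next to C1, carries the carbonyl oxygen O9. The ring oxygen O4 links C6 back to C10. The ring has five atoms. I write the step down as drawn: `COc1ccc([C:10]2=[C:7](Cl)[C:1](=[O:5])[C:6](=[O:9])[O:4]2)cc1>>COc1ccc([C:10]([C:7](Cl)=[C:1]=[O:5])=[O:4])cc1.[C-:6]#[O+:9]`. As drawn, from left to right, this step is a loss of carbon monoxide from a furan-2,3-dione to an alpha-oxoketene.

Now I count what changes. Two bonds break: O4-C6 and C6-C1. That frees C6 with O9 as carbon monoxide, and C6-O9 rises to a triple bond. O4 stays on C10, and O4-C10 rises to a double bond. C1-C7 rises to a double bond. C7-C10 drops to a single bond. That is my map of the drawing.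

Next, what one would expect from the structures alone. The forecaster reasoned that C6-C1 was already weak because its two carbonyl carbons repelled each other. The forecaster thought that O4 would keep feeding lone-pair density into C6 as C1 slid toward the ketene shape. The forecaster expected O4-C6 to last longer and to snap only after C6-C1 had largely gone. The forecaster pictured a single stage with no intermediate. The forecaster thought that the chlorine on C7 and the aryl group on C10 would lower the barrier somewhat. The forecaster expected the transition state to sit near the middle of the path.

Now I walk the path. Unless something else is named, an energy here is an electronic energy at B3LYP-D3(BJ)/def2-SVP in the gas phase, and a barrier is counted from the minimum at the reactant end of the path. The bond orders are of Wiberg's kind, in the IAO basis and the charges are IAO charges. I keep my eyes on O4-C6 and C6-C1. 2% into the stretch of the path in which the bonds change, the electronic energy at B3LYP-D3(BJ)/def2-SVP in the gas phase stands at 8.8 kcal/mol above the minimum at the reactant end of the path; O4-C6 is 1.47 Å long (bond order 0.88), C6-C1 is 1.62 Å long (0.83).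

Which of these two bonds moves ahead of the other along the path? The blind forecast that C6-C1 would change before O4-C6 along the path does not hold: along the path C6-C1 lags behind O4-C6. O4-C6 is half changed at 26% of the stretch of the path in which the bonds change, and C6-C1 is half changed at 44% of that stretch.

Where does the transition state lie? The transition state lies at 56% of that stretch. The blind forecast that the transition state would be central does not hold: judged by how far the bond changes have come at the transition state, 74% on average (under 40% early, over 60% late), the transition state is late; the per cent of the stretch says where it lies on the way, which is another measure.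

Now the shape of the path. The blind forecast that the path would run in one stage holds: the path has a single stage.

How high is the climb to that saddle point? The calculation gives a barrier of 34.0 kcal/mol in electronic energy above the minimum at the reactant end of the path at ωB97M-V/def2-TZVP//B3LYP-D3(BJ)/def2-SVP in the gas phase. Beside it stands a barrier of 36.6 kcal/mol in electronic energy above the minimum at the reactant end of the path at B3LYP-D3(BJ)/def2-SVP in the gas phase. The blind forecast of 30.0 kcal/mol for the barrier in electronic energy above the minimum at the reactant end of the path at B3LYP-D3(BJ)/def2-SVP in the gas phase came out 6.6 kcal/mol too low.

I go back to O4-C6 and C6-C1 once more. 76% into the stretch of the path in which the bonds change, the electronic energy at B3LYP-D3(BJ)/def2-SVP in the gas phase stands at 35.2 kcal/mol above the minimum at the reactant end of the path; O4-C6 is 2.33 Å long (bond order 0.11), C6-C1 is 2.43 Å long (0.13). At 76% of that stretch the path is not yet at its end: the energy there lies 8.1 kcal/mol above the minimum at the product end of the path. Next comes a reaction energy in electronic energy between the minima at the two ends of the path at B3LYP-D3(BJ)/def2-SVP in the gas phase that comes to 27.1 kcal/mol. This step's reaction energy is better taken from ωB97M-V/def2-TZVP, which on the same geometries gives +19.4 kcal/mol.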